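How far apart do the two reacting carbons stand at the transition state of this step, and how high is its barrier? Take the drawing, and read it from left to right with me: `c1ccc(c(OCC)c1)-c1ccc(-c2c(C#N)c(c3c(n2)ccc(c3)F)N[C:4]2CC2)cc1.O=C([CH:2]=[CH2:3])OC>>c1c(-c2nc3ccc(cc3c(c2C#N)N[C:4]2(CC2)[CH2:3][CH:2]C(=O)OC)F)ccc(c1)-c1ccccc1OCC`. In kind, the step is an addition of a carbon radical to an alkene that carries an acceptor group.

What do you see around the reacting atoms? In the substrate, C4 is a cyclopropane carbon and the radical centre, and it carries the amine nitrogen that links it to the quinoline ring system. In the methyl acrylate, C3 is the methylene end of the alkene, and C2 bears the ester group. Which bonds change? One bond forms, C4-C3, and C3-C2 falls to a single bond. In the product, the radical centre sits on C2, right beside the ester group.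

That leaves you two questions about the transition state. How long is the new bond there? And does C3-C2 look like the double bond on the left or the single bond on the right?

Take the new bond. The optimised structure shows C4-C3 of length 2.33 Å in the transition structure, and you can set that beside a C4-C3 separation of 1.53 Å in the path's last minimum. The alkene bond needs three lengths: C3-C2 measuring 1.33 Å at the start of the path, C3-C2 measuring 1.35 Å at the saddle point and C3-C2 measuring 1.48 Å at the path's end.

What is the barrier, then? Now the energies: barriers count from the complex of the two partners, in gas-phase free energy (low modes treated after Grimme, 298 K, 1 atm). The neural network potential OrbMol v2 gave the energies and coordinates. Here this step has a 4.2 kcal/mol barrier. And the product side? For that, the calculation finds a -26.4 kcal/mol reaction energy between the path's two minima. One conformer and arrangement of the partners was followed, and a lower one may exist. The potential was trained to match ωB97M-V/def2-TZVPD.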